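`[CH2:8]=[S+:9][O-:7].C[C:2](C)=[CH:4]c1ncco1`

Two methyl groups sit on C2 of the alkene and an oxazole ring sits on C4 in the step `[CH2:8]=[S+:9][O-:7].C[C:2](C)=[CH:4]c1ncco1>>C[C:2]1(C)[CH2:8][S:9][O:7][C@@H:4]1c1ncco1`. The step drawn here, read from left to right, is a 1,3-dipolar cycloaddition of a sulfine (a thiocarbonyl oxide) to an alkene. The sulfine `[CH2:8]=[S+:9][O-:7]` is a chain of three heavy atoms: the methylene end C8 is doubly bonded to S9, and S9 is singly bonded to O7. It bears a formal positive charge on S9 and a formal negative charge on O7. C8 carries two hydrogens, and the chain has no other substituent. The alkene `C[C:2](C)=[CH:4]c1ncco1` has its double bond between C2 and C4. C2 holds no hydrogen, as its two remaining bonds go to the methyl groups. C4 holds one hydrogen and the oxazole ring. That ring has five members, namely one oxygen, one nitrogen and three carbons, and the ring carbon bonded to C4 stands between the ring oxygen and the ring nitrogen.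

The product is `C[C:2]1(C)[CH2:8][S:9][O:7][C@@H:4]1c1ncco1`. Two bonds form: C8-C2 joins the methylene end of the sulfine to the carbon with the two methyl groups, and O7-C4 joins the oxygen end to the carbon with the oxazole ring. C8-S9 drops to a single bond, and C2-C4 drops to a single bond. S9-O7 is drawn as a single bond on both sides of the arrow, and the product carries no formal charges. Going round the new ring of the product from C2 leads to C8, S9, O7, C4 and back to C2, a five-membered ring that holds sulfur and oxygen as neighbours. In that ring C2 has four carbon neighbours: the two methyl groups, C8 and C4. C4 bears four different groups: the hydrogen, O7, C2 and the oxazole ring, and the product is drawn with a defined configuration at this carbon. The bonds of the oxazole ring stand unchanged on both sides of the arrow. The transition state has the exo shape, with the reacting atoms in a ring of five atoms.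

How far a bond has come means the share that it has made of its change in Wiberg bond order between the path's two ends; energies are electronic, at B3LYP-D3(BJ)/def2-SVP, in the gas phase, counted from the complex of the two partners. The step has a barrier of 17.2 kcal/mol and a reaction energy of -29.4 kcal/mol. The saddle point has C8-C2 at 2.04 Å (bond order 0.48) and O7-C4 at 2.47 Å (bond order 0.22). The 299 steps of its class, computed alike, have a median of 37% for how far the two forming bonds have come at the saddle point, and eight of ten lie between 33% and 39%; here it is 36% on the mean: this step lies inside that span. These steps split at their median reaction energy, -30.6 kcal/mol: the more downhill half has its saddle points at a median of 36%, the other half at 38%: in this class the bonds have come less far at the saddle points of the more downhill steps; this step is of the less downhill half. Beside two other classes computed alike, from the most downhill on, each with its median reaction energy and the median of how far the bonds have come at its saddle points: 1,461 steps of the kind a 1,3-dipolar cycloaddition of a nitrile oxide to an alkene: -34.6 kcal/mol, 26%; this step's own class, 299 steps: -30.6 kcal/mol, 37%; 34 steps of the kind a [2+2] cycloreversion of a beta-lactam to an alkene and an isocyanate: +13.8 kcal/mol, 66%. Eight of ten or more of the steps of this step's class keep within 4 points of its median; allow for as much on a next step of the class; less far the more downhill that next step is. Oxidised sulfur needs a larger basis than def2-SVP. With the geometries unchanged, a better level, ωB97M-V/def2-TZVP, gives this step a barrier of 26.6 kcal/mol and a reaction energy of -25.0 kcal/mol. At ωB97M-V/def2-TZVP the median reaction energy for this step's class would be about -27 kcal/mol in place of -30.6 kcal/mol. At ωB97M-V/def2-TZVP the median reaction energy for the 1,3-dipolar cycloaddition of a nitrile oxide to an alkene would be about -45 kcal/mol in place of -34.6 kcal/mol.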